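Which bonds have to be made and broken in `COC(=O)C[N+:7](=[CH2:6])[O-:2].FC(F)(F)[C:9]#[CH:8]>>COC(=O)C[N:7]1[CH2:6][C:9](C(F)(F)F)=[CH:8][O:2]1`, and what stands at the atoms that react?

C6-C9 and O2-C8 have to be made, and no atom loses a bonded partner outright: C6-N7 drops to a single bond and C9-C8 drops to a double bond.

As drawn, from left to right, this step is a 1,3-dipolar cycloaddition of a nitrone to an alkyne.

On the left stand two molecules. In the nitrone, N7 bears a formal positive charge and is double-bonded to C6 and single-bonded to O2, which bears a formal negative charge. C6 is a methylene end with two hydrogens. The third substituent on N7 is a methylene group joined to the carbonyl carbon of a methyl ester. The other molecule is a terminal alkyne: C8 carries one hydrogen, and C9 carries the trifluoromethyl group.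

On the right stands one neutral molecule with a ring of five atoms, in the sequence N7, C6, C9, C8, O2. Oxygen and nitrogen are direct neighbours in this ring, and N7 has three single bonds. The carbon bearing the trifluoromethyl group is bonded to the methylene carbon, and the carbon bearing the hydrogen is bonded to oxygen.

A reaction energy is the difference between the separate, relaxed molecules of the two sides; both levels are run on one set of geometries, from B3LYP-D3(BJ)/def2-SVP; all energies are electronic energies in the gas phase.

This step's reaction energy reads -54.1 kcal/mol at B3LYP/def2-SVP and -61.8 kcal/mol at B3LYP-D3(BJ)/def2-SVP; that is a shift of -7.7 kcal/mol.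

Over 416 counted steps of this class, the same change of level shifts the reaction energy by -6.9 kcal/mol in the median, by -8.7 kcal/mol to -5.4 kcal/mol in eight of ten; this step, one of those counted, lies inside that span.

For a further step in this class, its reaction energy at B3LYP/def2-SVP less 6.9 kcal/mol stands for the one at B3LYP-D3(BJ)/def2-SVP; 1.8 kcal/mol is the margin (how far that span reaches from its median); the margin tells how well the one level can stand in for the other in this class, not how accurate either is.

This step by the rule: -54.1 kcal/mol less 6.9 kcal/mol comes to -61.0 kcal/mol; the value computed at B3LYP-D3(BJ)/def2-SVP is -61.8 kcal/mol; the two values lie 0.8 kcal/mol apart, inside the margin.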